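The forecaster thought at once of a reluctant dipole. It reasoned that a positive central nitrogen flanked by two electronegative atoms would leave the frontier orbitals at unfavourable energies. The linear chain should also have to bend considerably to reach the ring.

Which atoms meet? The step drawn here, read from left to right, is a 1,3-dipolar cycloaddition of nitrous oxide to an alkene. Partner A is `[N-:1]=[N+:4]=[O:8]`, which bears N1, N4 and O8, and partner B is `CC(=O)O[C:5]1=[CH:2]CCCC1`, which bears C2 and C5. In the drawing, N1 and O8 are the two ends of the chain through N4, and C2 and C5 are the carbons of the double bond in the six-membered ring. C5 carries the acetoxy group. The bonds O8-C2 and N1-C5 form, while C2-C5 and O8-N4 each drop to a single bond, so a five-membered ring closes.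

How hard should the addition be? The forecaster reasoned that the acetoxy oxygen would feed density to C2 and that the ester carbonyl would drain some of it away. It concluded that the alkene should be only weakly activated. A reluctant dipole meeting such an alkene should make for a hard addition.

How equal should the new bonds be at the saddle point? The forecaster expected them to be quite unequal. It reasoned that nitrogen would bond to carbon more readily than the oxygen end of this dipole, and that the terminal nitrogen would carry the larger orbital lobe. It expected a short N1-C5 and a clearly longer O8-C2.

Where along the path should the saddle point lie? The forecaster reasoned from the reaction energy and from the bending the dipole would need. It concluded that the saddle point should sit midway.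

Now to the calculation. Unless something else is named, an energy here is an electronic energy at ωB97M-V/def2-TZVP on geometries from B3LYP-D3(BJ)/def2-SVP in the gas phase, and a barrier is counted from the separated molecules. The path runs in one stage, over a saddle point with a single imaginary frequency of 466i cm-1.

What does it cost to bring the partners into place? The electronic distortion energy of partner B at B3LYP-D3(BJ)/def2-SVP in the gas phase, 18.3 kcal/mol, is smaller than that of partner A, 33.7 kcal/mol. Against that stands an electronic interaction energy of -21.6 kcal/mol between the two distorted partners at the transition state at B3LYP-D3(BJ)/def2-SVP in the gas phase.

How high is the barrier? On the geometries optimised at B3LYP-D3(BJ)/def2-SVP, the saddle point's and those of the minima on both sides, the barrier in electronic energy above the separated molecules in the gas phase comes to 30.4 kcal/mol at B3LYP-D3(BJ)/def2-SVP, 39.3 kcal/mol at M06-2X/def2-TZVP, 34.5 kcal/mol at PBE0-D3(BJ)/def2-TZVP, 40.0 kcal/mol at ωB97X-D/def2-TZVP and 36.1 kcal/mol at ωB97M-V/def2-TZVP. The blind forecast of 27.0 kcal/mol for the barrier in electronic energy above the separated molecules at ωB97M-V/def2-TZVP//B3LYP-D3(BJ)/def2-SVP in the gas phase came out 9.1 kcal/mol too low. Over the whole step the calculation arrives at a reaction energy in electronic energy between the separate, relaxed molecules of the two sides at ωB97M-V/def2-TZVP//B3LYP-D3(BJ)/def2-SVP in the gas phase that comes to -11.7 kcal/mol.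

How long are the new contacts? At the oxygen end the path reaches an O8-C2 distance of 1.44 Å at the product end of the path, and the optimised saddle point has an O8-C2 distance of 2.09 Å at the transition state. The forecast of 2.30 Å for O8-C2 came out 0.21 Å too long.

The nitrogen end comes next, with an N1-C5 distance of 1.48 Å at the product end of the path and an N1-C5 distance of 2.04 Å at the transition state. The forecast of 2.05 Å for N1-C5 came out 0.01 Å too long, which counts as a hit.

Which way does charge move on the approach? Charges are IAO charges and bond orders are Wiberg bond orders in the IAO basis, at B3LYP-D3(BJ)/def2-SVP. The gap from the HOMO of partner B to the LUMO of partner A at B3LYP-D3(BJ)/def2-SVP, 5.8 eV, is smaller than the gap from the HOMO of partner A to the LUMO of partner B at B3LYP-D3(BJ)/def2-SVP, 9.1 eV. In the computed saddle point, partner B has given up 0.17 e of charge at the transition state, and partner A has taken up 0.17 e of charge at the transition state.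

How far have the new bonds come at that point? The saddle point shows an O8-C2 bond order of 0.33 at the transition state and an N1-C5 bond order of 0.40. O8-C2 stands at 35% of its change in bond order, and N1-C5 stands at 42% of its change in bond order. The two forming bonds have made 39% of their change in bond order on average, with a synchronicity of 0.92 at the transition state. The blind forecast that the transition state would be central does not hold: the saddle point is early.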